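`CCC[C@@H:3]([CH:1]=[CH2:2])[O:5][C:8](C(Cl)(Cl)Cl)=[NH:9]`

The question: how high is the barrier of this step, and what value does each kind of energy give it? C3 carries a propyl group, a vinyl group made of C1 and C2, and O5. O5 links C3 to C8, and C8 also bears a trichloromethyl group and a double bond to N9. The reaction is `CCC[C@@H:3]([CH:1]=[CH2:2])[O:5][C:8](C(Cl)(Cl)Cl)=[NH:9]>>CCC/[CH:3]=[CH:1]\[CH2:2][NH:9][C:8](C(Cl)(Cl)Cl)=[O:5]`.

As drawn, from left to right, this step is a [3,3]-sigmatropic rearrangement of an allylic imidate to an amide (the Overman type).

N9-C2 forms and O5-C3 breaks. In the same step C8-O5 rises to a double bond, C3-C1 rises to a double bond, N9-C8 drops to a single bond and C1-C2 drops to a single bond. At the transition state the reacting atoms form a ring of six atoms, in a chair shape. The double bond of the product is drawn cis.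

The forecaster reasoned that the amide would be much more stable than the imidate, with a strong carbonyl and a better donor nitrogen reinforcing each other. It reasoned that the internal alkene would add a little stability. The cis alkene should leave the product somewhat less stable than its trans isomer. The imidate-to-amide conversion should dominate, and the step should run clearly downhill overall. For the barrier, the forecaster expected breaking at C3 to be well advanced with only partial compensation from the forming N9-C2 bond. A neutral system should gain no charge stabilization. The propyl group on C3 should sit pseudo-axial in the chair and should raise the barrier somewhat.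

The energies share one convention: unless something else is named, barriers are counted from the reactant at its lowest located minimum and given in electronic energy, in the gas phase, at ωB97M-V/def2-TZVP//B3LYP-D3(BJ)/def2-SVP. In the calculation the saddle point stands at a barrier of 37.1 kcal/mol at ωB97M-V/def2-TZVP//B3LYP-D3(BJ)/def2-SVP in the gas phase, in electronic energy, above the reactant at its lowest located minimum. The blind forecast of 29.0 kcal/mol for the barrier in electronic energy above the reactant at its lowest located minimum at ωB97M-V/def2-TZVP//B3LYP-D3(BJ)/def2-SVP in the gas phase came out 8.1 kcal/mol too low.

Zero-point energy is the vibrational energy that a molecule keeps even in its lowest vibrational state. Including it, the calculation gives a barrier of 35.8 kcal/mol at ωB97M-V/def2-TZVP//B3LYP-D3(BJ)/def2-SVP in the gas phase, in electronic energy with zero-point energy, above the reactant at its lowest located minimum. Enthalpy brings a barrier of 35.4 kcal/mol at ωB97M-V/def2-TZVP//B3LYP-D3(BJ)/def2-SVP in the gas phase, in enthalpy, above the reactant at its lowest located minimum. In free energy the step has a barrier of 36.7 kcal/mol at ωB97M-V/def2-TZVP//B3LYP-D3(BJ)/def2-SVP in the gas phase, in free energy (harmonic, 1 atm), above the reactant at its lowest located minimum. Low modes treated after Grimme leave a barrier of 36.4 kcal/mol at ωB97M-V/def2-TZVP//B3LYP-D3(BJ)/def2-SVP in the gas phase, in free energy (low modes after Grimme, 1 atm), above the reactant at its lowest located minimum. On moving to the other standard state, the harmonic treatment has a barrier of 36.7 kcal/mol at ωB97M-V/def2-TZVP//B3LYP-D3(BJ)/def2-SVP in the gas phase, in free energy (harmonic, 1 M), above the reactant at its lowest located minimum. The Grimme treatment there has a barrier of 36.4 kcal/mol at ωB97M-V/def2-TZVP//B3LYP-D3(BJ)/def2-SVP in the gas phase, in free energy (low modes after Grimme, 1 M), above the reactant at its lowest located minimum.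

The step leads to a -14.2 kcal/mol reaction energy at ωB97M-V/def2-TZVP//B3LYP-D3(BJ)/def2-SVP in the gas phase, in electronic energy, between the minima at the two ends of the path. Those minima also show a -19.3 kcal/mol reaction energy at B3LYP-D3(BJ)/def2-SVP in the gas phase, in electronic energy, between the minima at the two ends of the path. The step also has a -16.7 kcal/mol reaction energy at ωB97M-V/def2-TZVP//B3LYP-D3(BJ)/def2-SVP in the gas phase, in electronic energy, between the reactant and the product, each at its lowest located minimum. The blind forecast of -16.0 kcal/mol for the reaction energy in electronic energy between the reactant and the product, each at its lowest located minimum at ωB97M-V/def2-TZVP//B3LYP-D3(BJ)/def2-SVP in the gas phase came out 0.7 kcal/mol too high, which counts as a hit.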